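In `[N-:5]=[N+:8]=[O:7].COCC[C:9]#[CH:2]>>COCC[c:9]1[o:7][n:8][n:5][cH:2]1`, C2 is the alkyne end that carries a hydrogen, C9 is the alkyne carbon that carries a two-carbon chain ending in a methoxy group, and O7 and N5 are the two bare ends of the three-atom chain O7, N8, N5. As drawn, from left to right, this step is a 1,3-dipolar cycloaddition of nitrous oxide to an alkyne. On the left, N8 is the middle atom with the formal plus charge and N5 has the formal minus charge; the other molecule is a terminal alkyne with an ether oxygen in its chain. On the right stands one neutral molecule, a five-membered ring of O7, N8, N5, C2 and C9. Two bonds are new there: O7-C9 and N5-C2. No atom leaves either partner, and no bond is gone outright. The triple link between C9 and C2 has become a ring bond. The ring's one substituent, the methoxyethyl chain, stands on C9, next to O7, and C2, next to N5, bears the hydrogen. A reaction energy is the difference between the separate, relaxed molecules of the two sides; the comparison is of electronic energies in the gas phase; both levels are run on one set of geometries, from B3LYP-D3(BJ)/def2-SVP. At M06-2X/def2-TZVP this step's reaction energy is -43.6 kcal/mol; at ωB97M-V/def2-TZVP it is -46.9 kcal/mol; the shift is -3.3 kcal/mol. Over 119 counted steps of this class, the median shift is -3.3 kcal/mol and eight of ten fall between -3.9 kcal/mol and -3.0 kcal/mol; among those counted, this step lies inside that span. With a further step of this class in hand, take 3.3 kcal/mol off its reaction energy at M06-2X/def2-TZVP to estimate the one at ωB97M-V/def2-TZVP, allowing 0.6 kcal/mol, that span's farthest reach from its median; what the margin covers is the shift's spread among the counted steps, not the error of either level. On this step -43.6 kcal/mol less 3.3 kcal/mol gives -46.9 kcal/mol, which is the value computed at ωB97M-V/def2-TZVP to the tenth; without the median shift the two values lie 3.3 kcal/mol apart.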